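How high is the barrier for `CC(=O)O[C:8]1=[C:6](C(C)(C)C)[O:1][C:9](=[O:4])[C:7]1=O>>CC(=O)O[C:8]([C:6](C(C)(C)C)=[O:1])=[C:7]=O.[C-:9]#[O+:4]`, and what does its transition state look like?

Let us begin where the forecaster began: it expected the two ring bonds at C9 to break in one event, though quite unevenly. The step drawn here, read from left to right, is a loss of carbon monoxide from a furan-2,3-dione to an alpha-oxoketene.

Before we go on, read the drawing with me, atom by atom. The ring has five atoms: O1, C6, C8, C7 and C9. C9 carries O4 as a carbonyl oxygen, and C7 carries a carbonyl oxygen of its own. C6 bears the tert-butyl group, C8 bears the acetoxy group, and C6 and C8 share the ring's double bond. O1-C9 and C9-C7 are the two bonds that break, so C9 leaves with O4 as carbon monoxide. O1-C6 rises to a double bond, which gives the ketone at C6. C7-C8 rises to a double bond as well, which gives the ketene, while C8-C6 drops to a single bond and C9-O4 rises to a triple bond.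

Next the forecaster thought about the two breaking bonds. It reasoned that C9-C7 joins two electron-poor carbonyl carbons and should therefore be weak. The forecaster thought that this bond should stretch first and furthest. O1-C9 was expected to be hard to lengthen because it should have partial double-bond character. The forecaster also reasoned that the lone pairs on O1 should support C9 as carbon monoxide took shape, so that the oxygen end should let go late. The forecaster pictured C9-C7 stretched far and O1-C9 stretched only slightly at the transition state.

The height of the barrier came from two further thoughts. The forecaster reasoned that loss of a stable small molecule from this ring should be a fairly accessible thermal process. It also reasoned that breaking a carbon-carbon bond and reorganising two carbonyl groups should still cost real energy. The forecaster judged the barrier from those two considerations. With one bond gone far and the other hardly stretched, the transition state should sit midway, in a central position.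

Now we can turn to the calculation, and we take your first question first. Energies are given in electronic energy at ωB97X-D/def2-TZVP//B3LYP-D3(BJ)/def2-SVP in the gas phase, unless something else is named, and a barrier is counted from the reactant at its lowest located minimum. For the climb you asked about, the calculation gives a 36.3 kcal/mol barrier in electronic energy above the reactant at its lowest located minimum at ωB97X-D/def2-TZVP//B3LYP-D3(BJ)/def2-SVP in the gas phase. The blind forecast of 31.0 kcal/mol for the barrier in electronic energy above the reactant at its lowest located minimum at ωB97X-D/def2-TZVP//B3LYP-D3(BJ)/def2-SVP in the gas phase was 5.3 kcal/mol too low. For the step as a whole there is a reaction energy in electronic energy between the separate, relaxed molecules of the two sides at ωB97X-D/def2-TZVP//B3LYP-D3(BJ)/def2-SVP in the gas phase that comes to 21.9 kcal/mol.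

Your second question needs the geometry, so take the carbon-carbon bond next. Along the path we meet C9-C7 measuring 1.55 Å at the reactant end of the path, and then C9-C7 measuring 2.24 Å at the transition state. The forecast of 1.95 Å for C9-C7 was 0.29 Å too short.

The bond to the ring oxygen comes next. Here the path shows O1-C9 measuring 1.39 Å at the reactant end of the path, and then O1-C9 measuring 2.22 Å at the transition state. The forecast of 1.55 Å for O1-C9 was 0.67 Å too short.

Lengths are only part of the answer, so let us look at the bonding too. Bond orders are Wiberg bond orders in the IAO basis and charges are IAO charges, at B3LYP-D3(BJ)/def2-SVP. The two breaking bonds show a bond order of 0.17 for O1-C9 at the transition state and a bond order of 0.24 for C9-C7. The bonds of the ketene fragment show a bond order of 1.67 for O1-C6, a bond order of 1.43 for C7-C8 and a bond order of 1.14 for C8-C6. The departing carbon monoxide shows a bond order of 2.44 for C9-O4.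

Charges are best read in pairs, one atom at a time. For the departing carbon we have a charge of 0.47 e on C9 at the reactant end of the path beside a charge of 0.23 e on C9 at the transition state. For the ring oxygen the pair is a charge of -0.32 e on O1 at the reactant end of the path beside a charge of -0.42 e on O1 at the transition state. The last pair is a charge of 0.28 e on C7 at the reactant end of the path beside a charge of 0.44 e on C7 at the transition state.

How far along is the path at this point? O1-C9 stands at 84% of its change in bond order, and C9-C7 stands at 72% of its change in bond order. The forecast that C9-C7 would stretch first and furthest does not hold: O1-C9 is further along. On average the two breaking bonds stand at 78% of their change in bond order, with a synchronicity of 0.92 at the transition state. The blind forecast that the transition state would be central does not hold: the saddle point is late.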